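In `[H]/N=[C:7](N)\[N+:6](C(C)=O)=[C-:2]\[H]>>[H]/N=[C:7](N)\[CH:2]=[N:6]\C(C)=O`, the bond to be made is C7-C2 and the bond to be broken is C7-N6. The steps classed with this one are steps that start from one molecule, taken from a public data set and computed anew; they share one pattern of bonds with it: a carbon-carbon bond forms and a carbon-nitrogen bond breaks. Membership goes by the changing bonds and by which of them share an atom, not by what else the molecule bears; the largest member has 10 non-hydrogen atoms. The reactant is an open chain of eight non-hydrogen atoms with formal charges on two neighbouring atoms. N6 carries the positive charge and three substituents: C2, the carbonyl carbon of an acetyl group, and C7. C2 carries the negative charge, one hydrogen and a double bond to N6, and it has no other neighbour. C7 is the central carbon of an amidine unit: besides N6 it bears an amino group and an imino group whose nitrogen carries one hydrogen. C2 and N6 are directly bonded, so C7 exchanges one of these two adjacent atoms for the other as its point of attachment, and reactant and product are isomers. In the product, C2 bears its hydrogen, the new bond to C7 and the double bond to N6, while N6 is left with C2 and the acetyl carbon as its two neighbours, and both formal charges are gone. One level throughout, B3LYP-D3(BJ)/def2-SVP, geometries and harmonic frequencies included; 298.15 K, an ideal gas at 1 atm; in this class one molecule passes through the saddle point; each barrier is taken from the minimum at the reactant end of the path. Three terms lead from the electronic barrier to the free energy of activation: zero-point energy, thermal enthalpy, and minus the temperature times the entropy, each as a change. This step's barrier goes from 38.7 kcal/mol in electronic energy to 37.1 kcal/mol in free energy: by -1.6 kcal/mol. Among 135 steps of this class the correction runs from -3.1 kcal/mol to -0.2 kcal/mol in four cases of five, with -1.6 kcal/mol as its median; the step told here lies inside that range. An estimate for a further step of the class: its electronic barrier with 1.6 kcal/mol taken off, give or take 1.5 kcal/mol; at least four counted steps in five bear that out. Checked on this step itself: 37.1 kcal/mol from the rule, 37.1 kcal/mol from the calculation, a distance of 0.0 kcal/mol, inside the margin.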